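`O=[c:4]1[o:9][c:5](-c2ccc(-c3cc(F)cc(F)c3)o2)[n:8][s:6]1>>O=[C:4]=[O:9].Fc1cc(F)cc(-c2ccc([C:5]#[N+:8][S-:6])o2)c1`

`CC(C)(C)Oc1ccc(-[c:5]2[n:8][s:6][c:4](=O)[o:9]2)o1>>CC(C)(C)Oc1ccc([C:5]#[N+:8][S-:6])o1.O=[C:4]=[O:9]`

Read from left to right, both reactions drawn here are of one class: each is a loss of carbon dioxide from a 1,3,4-oxathiazol-2-one to a nitrile sulfide.

The single change between the two structures is one group on a furan ring: the 3,5-difluorophenyl member carries a 3,5-difluorophenyl group there, bonded through a ring carbon, and the tert-butoxy member carries a tert-butoxy group, bonded through its oxygen. Each reactant consists of a five-membered heterocycle joined by a single bond to the furan. The heterocycle runs C4, O9, C5, N8, S6 and back to C4. C4 bears an exocyclic carbonyl oxygen, and C5 bears the furan. Two bonds break in each reaction: C5-O9 and S6-C4. No bond forms between atoms that were apart. The ring opens at these two places and comes apart into two molecules. C4 and O9 leave with the carbonyl oxygen as carbon dioxide, in which C4-O9 rises to a double bond. C5, N8 and S6 stay on the furan as a chain, with C5-N8 drawn as a triple bond, a positive charge on N8 and a negative charge on S6. The changed group stands on neither a reacting atom nor a neighbour of one. It is bonded to the other furan carbon next to the ring oxygen, across that oxygen from the furan carbon bonded to C5. Four bonds lie between C5 and the group. The furan ring and the group are drawn alike on both sides of each reaction.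

Electronic energy and the gas phase hold for every barrier here; each structure is the one optimised at B3LYP-D3(BJ)/def2-SVP, whatever the level of its energy; either member's barrier starts from the reactant at its lowest located minimum; which barrier is the lower is said only for gaps over 1.0 kcal/mol. At M06-2X/def2-TZVP one finds a barrier of 42.8 kcal/mol for the 3,5-difluorophenyl member and of 39.0 kcal/mol for the tert-butoxy member: the tert-butoxy member has the lower one, by 3.8 kcal/mol. The barriers at ωB97M-V/def2-TZVP are 43.9 kcal/mol for the 3,5-difluorophenyl member and 38.8 kcal/mol for the tert-butoxy member; between the two lies a gap of 5.1 kcal/mol, the tert-butoxy member being the lower. From M06-2X/def2-TZVP to ωB97M-V/def2-TZVP the 3,5-difluorophenyl member's barrier moves by +1.1 kcal/mol and the tert-butoxy member's by -0.2 kcal/mol; the gap between the two, counted as the tert-butoxy member's barrier less the 3,5-difluorophenyl member's, changes from -3.8 kcal/mol to -5.1 kcal/mol, by 1.3 kcal/mol. Taking the counted pairs of the class together, 189 pairs of 157 reactions, a gap moves by 0.1 kcal/mol in the median where a barrier moves by 1.1 kcal/mol (sizes alone), and by 0.3 kcal/mol or less in eight pairs of ten; counted over the 97 pairs whose gap is called at M06-2X/def2-TZVP: the same order at ωB97M-V/def2-TZVP in 96, the other order in none, too close to call in 1; the count holds this pair too. Should a further pair of this class come up, what the gap is at M06-2X/def2-TZVP serves as the estimate at ωB97M-V/def2-TZVP, and 0.3 kcal/mol is what eight of ten keep within; a barrier by itself moves by 1.1 kcal/mol in the median, at least twice as far as a gap (0.1 kcal/mol); what is counted is how the change of level carries through a pair, not the error of either level. For this pair the gap's move is 1.3 kcal/mol: beyond the 0.3 kcal/mol of eight in ten; the pair's order holds: the tert-butoxy member has the lower barrier at M06-2X/def2-TZVP and at ωB97M-V/def2-TZVP.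

How often such an estimate holds was counted on some computed cases of the class; for further cases it may hold less often.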